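`CO[C:9](=[CH2:7])[O:1][CH2:5][C:3](C(=O)N(C)C)=[CH2:2]`

A: Look at the groups on the reacting atoms. A methoxy group sits on C9, which also carries O1 and the methylene end C7. A dimethylamide group sits on C3, which stands between C5 and the methylene end C2. The step as drawn is `CO[C:9](=[CH2:7])[O:1][CH2:5][C:3](C(=O)N(C)C)=[CH2:2]>>CO[C:9]([CH2:7][CH2:2][C:3](C(=O)N(C)C)=[CH2:5])=[O:1]`.

B: Which bonds have to change?

A: C7-C2 forms and O1-C5 breaks. C9-O1 rises to a double bond and C5-C3 rises to a double bond. C7-C9 drops to a single bond and C3-C2 drops to a single bond. In the product, C9 belongs to an ester group with O1 as its carbonyl oxygen, while C3 keeps the dimethylamide group and carries C5 as a methylene end. At the transition state the reacting atoms form a ring of six atoms, in a chair shape.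

A: The step drawn here, read from left to right, is a Claisen-type [3,3]-sigmatropic rearrangement of an allyl vinyl or allyl aryl ether, sulfide or amine.

B: How high is the saddle point, then? Does one number say it? And which way does each kind of energy move it?

A: Let us fix the convention: the level is ωB97M-V/def2-TZVP//B3LYP-D3(BJ)/def2-SVP in the gas phase and the energies are given in electronic energy, unless something else is named; a barrier is counted from the reactant at its lowest located minimum. The calculation gives a 21.8 kcal/mol barrier in electronic energy above the reactant at its lowest located minimum at ωB97M-V/def2-TZVP//B3LYP-D3(BJ)/def2-SVP in the gas phase.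

B: Take the zero-point energy next.

A: With it, the step shows a 20.9 kcal/mol barrier in electronic energy with zero-point energy above the reactant at its lowest located minimum at ωB97M-V/def2-TZVP//B3LYP-D3(BJ)/def2-SVP in the gas phase. As a shift, going from electronic energy to electronic energy with zero-point energy at B3LYP-D3(BJ)/def2-SVP in the gas phase moves the barrier, counted from the reactant at its lowest located minimum, by 0.9 kcal/mol, which counts as about the same.

B: And enthalpy?

A: The saddle point then stands at a 20.4 kcal/mol barrier in enthalpy above the reactant at its lowest located minimum at ωB97M-V/def2-TZVP//B3LYP-D3(BJ)/def2-SVP in the gas phase. As a shift, going from electronic energy to enthalpy at B3LYP-D3(BJ)/def2-SVP in the gas phase lowers the barrier, counted from the reactant at its lowest located minimum, by 1.4 kcal/mol.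

B: What do you take the free energy of activation to be?

A: It is the gap between the transition state and the reactant, each with its thermal and entropic terms, in a chosen standard state. The harmonic treatment yields a 22.5 kcal/mol barrier in free energy (harmonic, 1 atm) above the reactant at its lowest located minimum at ωB97M-V/def2-TZVP//B3LYP-D3(BJ)/def2-SVP in the gas phase.

B: What about the low modes?

A: Treated after Grimme, they yield a 21.5 kcal/mol barrier in free energy (low modes after Grimme, 1 atm) above the reactant at its lowest located minimum at ωB97M-V/def2-TZVP//B3LYP-D3(BJ)/def2-SVP in the gas phase.

B: That leaves the standard state.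

A: Keeping the Grimme treatment, the molar standard state yields a 21.5 kcal/mol barrier in free energy (low modes after Grimme, 1 M) above the reactant at its lowest located minimum at ωB97M-V/def2-TZVP//B3LYP-D3(BJ)/def2-SVP in the gas phase. The harmonic treatment in that standard state yields a 22.5 kcal/mol barrier in free energy (harmonic, 1 M) above the reactant at its lowest located minimum at ωB97M-V/def2-TZVP//B3LYP-D3(BJ)/def2-SVP in the gas phase.

B: Where does the step lead?

A: The step has a reaction energy of -40.3 kcal/mol in electronic energy between the minima at the two ends of the path at ωB97M-V/def2-TZVP//B3LYP-D3(BJ)/def2-SVP in the gas phase. The path shows a reaction energy of -40.1 kcal/mol in electronic energy between the minima at the two ends of the path at B3LYP-D3(BJ)/def2-SVP in the gas phase.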